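The step under discussion is drawn as `N#C[C:9]1=[C:10](C#N)[C@@H:2]2[CH:6]=[CH:11][C@@:4]1(Cl)[CH2:5][CH2:1]2>>N#C[c:9]1[c:4](Cl)[cH:11][cH:6][cH:2][c:10]1C#N.[CH2:1]=[CH2:5]`. As drawn, from left to right, this step is a retro-Diels-Alder loss of an alkene from a bicyclooctadiene to an arene.

The forecaster reasoned that the ring left behind would become an arene with two cyano groups and a chlorine on it. The drawing gives the atoms of that ring. It runs through C2, C6, C11, C4, C9 and C10, with a double bond between C6 and C11 and another between C9 and C10. C9 and C10 each carry a cyano group. The bridgehead C4 carries the chlorine and the bridgehead C2 a hydrogen. A two-carbon bridge, C5 bonded to C1, links C4 to C2. The bonds that break are C4-C5 and C2-C1, and C1-C5 rises to a double bond in the ethylene that leaves. C9 and C10 stay neighbours in the product, so the two cyano groups end on adjacent ring carbons, with the chlorine next to one of them.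

The forecaster inferred a strongly exothermic step from the gain of the arene ring. It judged that this gain would outweigh the cost of trading two sigma bonds for one new pi bond. The transition state should then be early and stand near the reactant. The forecaster reasoned that the cyano groups would do little to lower the barrier, and that the developing arene ring would do the work. Its single figure for the barrier was expected to rest on these two influences. The forecaster argued that both breaking bonds would be stretched yet remain short of full cleavage. The two bridgeheads were not expected to behave alike. The forecaster reasoned that the chlorine could stabilise partial radical or cationic character at C4 as C4-C5 loosened. It expected C4-C5 to be noticeably longer at the transition state than C2-C1, the bond to the bridgehead bearing hydrogen.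

The calculation now takes over. The setting, unless another is named: electronic energy, ωB97M-V/def2-TZVP//B3LYP-D3(BJ)/def2-SVP, the gas phase, with a barrier measured from the minimum at the reactant end of the path. The path runs in one stage, and the saddle point has a single imaginary frequency of 542i cm-1. The climb to that saddle point is a barrier that comes to 36.5 kcal/mol above the minimum at the reactant end of the path, in electronic energy at ωB97M-V/def2-TZVP//B3LYP-D3(BJ)/def2-SVP in the gas phase. The blind forecast of 33.0 kcal/mol for the barrier in electronic energy above the minimum at the reactant end of the path at ωB97M-V/def2-TZVP//B3LYP-D3(BJ)/def2-SVP in the gas phase proved 3.5 kcal/mol too low. The two ends of the path are separated by a reaction energy of 2.4 kcal/mol between the minima at the two ends of the path, in electronic energy at ωB97M-V/def2-TZVP//B3LYP-D3(BJ)/def2-SVP in the gas phase. At this level the step is slightly uphill, so the blind forecast of a strongly exothermic step does not hold.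

The geometry comes next. The path starts with C4-C5 measuring 1.57 Å at the reactant end of the path and arrives at C4-C5 measuring 2.13 Å at the transition state. The forecast of 2.32 Å for C4-C5 proved 0.19 Å too long. At the other bridgehead the path starts with C2-C1 measuring 1.57 Å at the reactant end of the path and arrives at C2-C1 measuring 2.08 Å at the transition state. The forecast of 2.18 Å for C2-C1 proved 0.10 Å too long, which counts as a hit. Set side by side, C2-C1 at the transition state, 2.08 Å, is shorter than C4-C5, 2.13 Å.

The bonding gives a second view of the same saddle point, and here the charges are IAO charges and the bond orders are of Wiberg's kind, in the IAO basis, at B3LYP-D3(BJ)/def2-SVP. The calculation assigns C4-C5 with a bond order of 0.44 at the transition state and C2-C1 with a bond order of 0.48. The bridge shows C1-C5 with a bond order of 1.43. Around one bridgehead the ring has C4-C11 with a bond order of 1.19 and C4-C9 with a bond order of 1.15. Around the other it has C6-C2 with a bond order of 1.20 and C2-C10 with a bond order of 1.17. The two double bonds drawn in the ring appear as C11-C6 with a bond order of 1.67 and C10-C9 with a bond order of 1.47.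

For the charges, the path joins C4 with a charge of 0.05 e at the reactant end of the path to C4 with a charge of 0.03 e at the transition state. The other bridgehead pairs C2 with a charge of -0.11 e at the reactant end of the path with C2 with a charge of -0.10 e at the transition state. One bridge carbon pairs C1 with a charge of -0.23 e at the reactant end of the path with C1 with a charge of -0.26 e at the transition state. Its neighbour pairs C5 with a charge of -0.24 e at the reactant end of the path with C5 with a charge of -0.26 e at the transition state.

The motion at the saddle point is shared out as well: C4-C5 makes up 47% of the stretching of the two breaking bonds in the imaginary mode, while C2-C1 makes up 53% of the stretching of the two breaking bonds in the imaginary mode. What remains is the position of the transition state along the path. C4-C5 stands at 54% of its change in bond order at the transition state, and C2-C1 stands at 50% of its change in bond order. The two breaking bonds have made 52% of their change in bond order on average. C4-C5 and C2-C1 are about equally far along at the transition state. The blind forecast that the transition state would be early does not hold: this is a central transition state.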